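What does each molecule bring to the step `CC(C)[CH:9]=[C:4]=O.CC(C)[CH:2]=[O:7]>>CC(C)[C@@H:9]1[C:4](=O)[O:7][C@@H:2]1C(C)C`, and which bonds change between the labelled atoms?

An isopropyl group and one hydrogen sit on C9 of the ketene `CC(C)[CH:9]=[C:4]=O`, and C9 is double-bonded to C4, which also carries the ketene oxygen by a double bond. An isopropyl group and one hydrogen likewise sit on C2 of the aldehyde `CC(C)[CH:2]=[O:7]`, and C2 is double-bonded to O7. As drawn, from left to right, this step is a [2+2] cycloaddition of a ketene with a carbonyl compound to a beta-lactone.

The left side holds two separate neutral molecules. The right side holds one molecule, the beta-lactone `CC(C)[C@H:2]1[O:7][C:4](=O)[C@H:9]1C(C)C`, whose ring has four atoms: three carbons and one oxygen. Two bonds form. C9-C2 is a new carbon-carbon bond between the substituted end of the ketene and the carbonyl carbon of the aldehyde. C4-O7 is a new carbon-oxygen bond between the central carbon of the ketene and the aldehyde oxygen. C9-C4 drops to a single bond. C2-O7 drops to a single bond. In the product, C4 is bonded to two oxygens, O7 in the ring and a carbonyl oxygen outside it, and O7 has two carbon neighbours, C2 and C4. C9 and C2 are adjacent ring carbons, each with four different neighbours, and both are drawn as stereocentres.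

Electronic energies in the gas phase are used throughout; one set of geometries, optimised at B3LYP-D3(BJ)/def2-SVP, serves both levels; a reaction energy is the difference between the separate, relaxed molecules of the two sides. This step's reaction energy reads -30.3 kcal/mol at M06-2X/def2-TZVP and -32.2 kcal/mol at ωB97M-V/def2-TZVP, a shift of -1.9 kcal/mol. In this class, with 383 steps counted, the shift has a median of -1.7 kcal/mol, eight of ten from -2.2 kcal/mol to -1.2 kcal/mol; this step is among those counted and lies inside that span. For a further step in this class, the reaction energy at ωB97M-V/def2-TZVP is estimated as the one at M06-2X/def2-TZVP less 1.7 kcal/mol, usually to within 0.5 kcal/mol (how far the span above reaches from its median); the margin is on the shift between the two levels alone, not on how accurate either level is. Worked on this step, -30.3 kcal/mol less 1.7 kcal/mol makes -32.0 kcal/mol, against -32.2 kcal/mol at ωB97M-V/def2-TZVP; 0.2 kcal/mol apart, inside the margin.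

How often such an estimate holds was counted on some computed cases of the class; for further cases it may hold less often.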